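How far, and which way, is the barrier of this step corrected, and what margin does a further step of its class call for?

The ring of atoms in which the bonds change stands at the saddle point of `C[O:1][CH2:2][C@H:4](C)[N:5](C)N>>C[O:1][C@H:4](C)[CH2:2][N:5](C)N`: four atoms, O1, C2, N5 and C4. In this step a carbon-nitrogen bond forms, a carbon-oxygen bond forms, a carbon-nitrogen bond breaks and a carbon-oxygen bond breaks; the steps of its class, steps that start from one molecule, taken from two public data sets and computed anew, all share this pattern of bonds between the same elements. The sorting looks at the changing bonds and at which of them share an atom, at nothing beyond in the molecule; the members hold up to 9 non-hydrogen atoms.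

The reactant `C[O:1][CH2:2][C@H:4](C)[N:5](C)N` is an open chain, an ether joined to a hydrazine, and it carries no formal charge. O1 bears a methyl group and is bonded to C2, a methylene carbon with two hydrogens. C2 is bonded to C4, a stereocentre that bears one hydrogen, a methyl group and N5. N5 bears a methyl group and an amino group. Read along the drawn chain, the reacting atoms run O1, C2, C4, N5, with the two heteroatoms at the ends and the two carbons in the middle.

At the methylene carbon, C2-O1 breaks and C2-N5 forms. At the stereocentre, C4-N5 breaks and C4-O1 forms. In the product `C[O:1][C@H:4](C)[CH2:2][N:5](C)N`, C4 bears O1 in place of N5, and C2 bears N5 in place of O1.

The two barriers are taken from the minimum at the reactant end of the path; one level serves throughout, B3LYP-D3(BJ)/def2-SVP, for geometries and harmonic frequencies too; free energies are for an ideal gas at 1 atm, 298.15 K; in this class one molecule passes through the saddle point. A Gibbs free energy of activation adds to the electronic barrier the changes in zero-point energy, thermal enthalpy and, times minus the temperature, entropy. This step's barrier: 81.4 kcal/mol in electronic energy, 77.5 kcal/mol in free energy; the correction is -3.9 kcal/mol. One molecule keeps its translation and nearly all its rotation: the entropy term alone comes to -0.2 kcal/mol. -4.1 kcal/mol is the median correction over 104 of the class's steps, and -5.5 kcal/mol to -2.4 kcal/mol holds four in five of them; the step told here lies inside that range. With only the electronic barrier of a further step in hand: take off 4.1 kcal/mol, keep 1.7 kcal/mol as margin; at least four of five counted steps lay inside. Tried on this step: 81.4 kcal/mol with 4.1 kcal/mol taken off comes to 77.3 kcal/mol; the calculation gives 77.5 kcal/mol: 0.2 kcal/mol off, inside the margin.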